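`N/N=[C:2](/N)[O:3]/[C:4](N)=[N:1]/N`

C2-N1 has to form and C2-O3 has to break, in `N/N=[C:2](/N)[O:3]/[C:4](N)=[N:1]/N>>N/N=[C:2](/N)[N:1](N)[C:4](N)=[O:3]`. What changes in this step is this: a carbon-nitrogen bond forms, a carbon-oxygen bond breaks, a carbon-oxygen single bond becomes a double bond and a carbon-nitrogen double bond becomes a single bond; the class of this step holds steps that start from one molecule, taken from two public data sets and computed anew, that share one pattern of such changes with it. In the steps of one class the same bonds change and the same ones share an atom; the members have at most 9 non-hydrogen atoms. The reactant is one open-chain molecule with no ring, and O3 is the bridge between two carbons, C2 and C4. Worth noting for later: the two halves on either side of O3 have the same connectivity as drawn. C2 carries an amino group and a double bond to an unlabelled nitrogen, and that nitrogen bears an amino group of its own. C4 carries an amino group and its double bond to N1, and N1 also bears an amino group. Read along the chain, the reacting atoms run C2, O3, C4, N1, so C2 and N1 start out unbonded with two atoms between them. In this step C2 trades its partner: C2-N1 forms and C2-O3 breaks. C4-O3 rises to a double bond, and C4-N1 drops to a single bond. At the saddle point N1, C2, O3 and C4 form a ring of four atoms. New in the product: N1 has three single bonds, to C2, C4 and its amino group, and C4 is a carbonyl carbon with O3 as its oxygen. B3LYP-D3(BJ)/def2-SVP, gas phase, for energies, geometries and harmonic frequencies alike; in this class one molecule passes through the saddle point, and both barriers count from the minimum at the reactant end of the path. No vibration is ever at rest; what all of them keep at absolute zero is the zero-point energy, and its change enters the barrier. For this step the calculation gives 31.6 kcal/mol in electronic energy and 29.5 kcal/mol with zero-point energy: its correction is -2.1 kcal/mol. The class is counted over 46 steps: their median correction is -2.1 kcal/mol, and four in five of them fall between -3.1 kcal/mol and -1.1 kcal/mol; the step told here lies inside that range. For a further step of the class: its electronic barrier less 2.1 kcal/mol, margin 1.0 kcal/mol: enough in at least four of five counted steps. Here: 31.6 kcal/mol less 2.1 kcal/mol leaves 29.5 kcal/mol, against 29.5 kcal/mol computed: 0.0 kcal/mol apart, inside the margin.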